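`n1c2ccc(C)cn2[c:2]([C:1](=[O:7])[N:5]2[CH2:6]CN(c3c(cc(F)cc3)F)C[CH2:3]2)[c:4]1C`

A: The part that moves is C1-N5, the bond from the carbonyl carbon C1 into a piperazine ring: `n1c2ccc(C)cn2[c:2]([C:1](=[O:7])[N:5]2[CH2:6]CN(c3c(cc(F)cc3)F)C[CH2:3]2)[c:4]1C`.

B: No bond forms or breaks: this is a turn about the carbon-nitrogen bond in a tertiary amide. On one side of that bond, C1 carries O7 and C2. C2 belongs to the imidazole part of a fused imidazopyridine, and its neighbour C4 bears a methyl group, with a second methyl group out on the pyridine ring. On the other side, N5 carries the ring methylene carbons C3 and C6.

A: The piperazine ring ties C3 and C6 together through its far nitrogen, and that nitrogen bears a phenyl ring with fluorine at the position next to the attachment and at the position opposite it. The source of geometries and energies is a neural network potential, OrbMol v2. Which ring carbon sits beside O7 at each end of the turn?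

B: C6 and C3 trade places: C6 is on the side of O7 at the start, C3 at the end. The drawing makes C6 and C3 equivalent: the two ends differ only in how the rest is folded.

A: What path do those carbons take around the bond, measured against O7?

B: The torsion O7-C1-N5-C3 moves from about 145° at the start to 61° at the saddle point and to about 0° at the end. At the start the dihedral angle O7-C1-N5-C6 is about 0°, at the saddle point -61°, at the end about -145°. At the transition state both groups on N5 lean toward O7, one on each face of the carbonyl plane.

A: What happens to the bond itself, to the nitrogen at its end, and to the carbonyl group beside it?

B: C1-N5 measures 1.45 Å in the transition structure, against 1.38 Å at the start and 1.38 Å at the end. At the start the sum of the three bond angles at N5 is 350°, at the transition state about 330°, at the end 351°. C1-O7 is 1.21 Å in the transition state, against 1.22 Å at the start and 1.22 Å at the end.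

A: Does the fused ring system hold its place on C1 during all this?

B: C2-C1 turns as well on the way. The twist about C2-C1 (zero when flat) moves from about 40° through about 0° at the transition state to about 45°.

A: The potential mimics ωB97M-V with def2-TZVPD. What does the crossing cost, then?

B: Gas-phase electronic energy is meant, counted from the starting minimum, unless noted. The turn takes a climb of 9.3 kcal/mol in electronic energy to the saddle point, and this step carries a free energy barrier of 9.3 kcal/mol at 298 K (low modes after Grimme). The path was traced from a single initial conformer.

A: How do the two ends compare in energy?

B: End minus start comes to 0.2 kcal/mol in electronic energy, and the two count as level. The free energy of the step at 298 K comes to 0.1 kcal/mol.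

A: One limit belongs beside those figures. Just one of the two ways over the top was computed.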